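Problem: for the step `[H]/N=[C:6](\[CH3:9])[CH2:7][N:1]=[CH2:3]>>[NH:1]1[CH2:3][CH2:7]1.N=[C:6]=[CH2:9]`, how high is the barrier, and what is the reaction energy? The convention of the answer is this: the level is B3LYP-D3/TZVP in the gas phase and the energies are given in electronic energy, unless something else is named; a barrier is counted from the reactant as the data set optimised it on its own. The RGD1 data set reports no path followed from this saddle point at a DFT level; it assigned the saddle point to this reaction with a trained classifier; the energies, at B3LYP-D3/TZVP, are the set's own, and the bond orders and charges are ours, at B3LYP-D3(BJ)/def2-SVP on the set's geometries.

Solution. Read the reactant `[H]/N=[C:6](\[CH3:9])[CH2:7][N:1]=[CH2:3]` as drawn. C6 is the imine carbon; it carries the methyl carbon C9, which holds H9, and the methylene carbon C7. C7 is bonded to N1, and N1 is doubly bonded to the terminal methylene carbon C3. On the product side stand two molecules: the three-membered ring `[NH:1]1[CH2:3][CH2:7]1`, built of N1, C3 and C7, and the cumulated fragment `N=[C:6]=[CH2:9]`, which keeps C6, C9 and the imine nitrogen.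

Which bonds change? The new bond C7-C3 closes the three-membered ring, and C7-C6 breaks, which separates the two fragments. H9 sits on C9 in the reactant and on N1 in the product, so C9-H9 breaks and N1-H9 forms. In the drawn structures C9-C6 rises to a double bond and C3-N1 drops to a single bond.

What kind of transition state is this? The atoms N1, C3, C7, C6, C9 and H9 can be counted round as a ring of six. The open question is how the four forming and breaking bonds share the change at the saddle point. For what comes next, the bond orders are of Wiberg's kind, in the IAO basis and the charges are IAO charges, at B3LYP-D3(BJ)/def2-SVP on the data set's geometries.

How far has the carbon skeleton changed? The calculation gives a C7-C3 bond order of 0.73 at the transition state and a C7-C6 bond order of 0.27. In shares of the change, C7-C3 has made 73% of its change in bond order, and C7-C6 has made 72% of its change in bond order.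

How far has the hydrogen transfer come? Here the calculation gives a C9-H9 bond order of 0.73 and an N1-H9 bond order of 0.20. In shares, C9-H9 has made 23% of its change in bond order, and N1-H9 has made 21% of its change in bond order.

How do the skeleton and the hydrogen compare? On the two new bonds: at the transition state, N1-H9 is less advanced than C7-C3. On the two breaking bonds: C7-C6 is further along than C9-H9 at the transition state. The geometry of the saddle point has lengths of 1.64 Å for C7-C3 and 1.67 Å for N1-H9 and 2.23 Å for C7-C6 and 1.16 Å for C9-H9 at the transition state. As one figure for the spread among the bonds, the calculation gives a synchronicity of 0.64 at the transition state. Where does the saddle point stand between the two sides? On that, on average the four forming and breaking bonds stand at 47% of their change in bond order at the transition state, and the transition state is central.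

How high is the barrier, then? The calculation gives a 108.2 kcal/mol barrier in electronic energy at B3LYP-D3/TZVP in the gas phase (above the reactant as the data set optimised it on its own).

What do the two sides differ by? The calculation gives a 42.2 kcal/mol reaction energy in electronic energy at B3LYP-D3/TZVP in the gas phase (between the molecules of the two sides, each as the data set optimised it on its own).

And the way back, from the aziridine ring and its partner? For that direction the calculation gives a reverse barrier in electronic energy at B3LYP-D3/TZVP in the gas phase (above the separate products, each as the data set optimised it on its own) that comes to 66.0 kcal/mol.

The answer: a barrier of 108.2 kcal/mol in electronic energy at B3LYP-D3/TZVP in the gas phase (above the reactant as the data set optimised it on its own); a reaction energy of 42.2 kcal/mol in electronic energy at B3LYP-D3/TZVP in the gas phase (between the molecules of the two sides, each as the data set optimised it on its own).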